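The reactant `C=[C:1]1O[CH:9]=[C:4](O)[C@H:5]1C` is a five-membered ring that holds one oxygen. C1 carries an exocyclic methylene group and is bonded to the ring oxygen on one side and to C5 on the other. C5 is a saturated carbon with a methyl group. C4 bears a hydroxyl group and is drawn with a double bond to C9, and C9 is the second neighbour of the ring oxygen. In the product `C=[C:1]1O[C@H:9]1/[C:4](O)=[CH:5]/C` the oxygen, C1 and C9 make up a three-membered ring, the methylene group is still on C1, and the chain of C4, C5 and the methyl group hangs from C9. With labels the step is `C=[C:1]1O[CH:9]=[C:4](O)[C@H:5]1C>>C=[C:1]1O[C@H:9]1/[C:4](O)=[CH:5]/C`. C1-C9 forms and C5-C1 breaks. C5-C4 rises to a double bond, and C4-C9 drops to a single bond. The reacting atoms C1, C5, C4 and C9 form a ring of four atoms at the transition state.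

From the structures alone, a forecaster reasoned that a shift of this kind should have no good route on which both bonds change in one motion. It reasoned that the cleavage would leave C5 next to the enol unit and C1 between the oxygen and the methylene group, so that both ends should be stabilised (a mistake in the case of C1, which would be a vinylic centre with no allylic stabilisation from the methylene group). C5-C1 was therefore expected to change before C1-C9. The forecaster judged that the small ring with its exocyclic double bond should lie above the reactant in energy, so that the transition state should be late. The path was expected to run in two stages, a rupture and then a closure. The forecaster thought that the supposed stabilisation of both ends should take something off the price of cutting a carbon-carbon single bond, and it guessed its barrier from that.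

Two conventions come before the numbers. For the energies, barriers are counted from the minimum at the reactant end of the path; unless something else is named they are given in electronic energy, in the gas phase, at B3LYP-D3(BJ)/def2-SVP. For the bonds, by bond order is meant the Wiberg bond order in the IAO basis, by charge the IAO charge.

The place to look near the reactant end is the pair of distances from C1, one to its bonded neighbour C5 and one across the ring to C9: at 4% of the stretch of the path in which the bonds change the electronic energy at B3LYP-D3(BJ)/def2-SVP in the gas phase is 33.0 kcal/mol above the minimum at the reactant end of the path, with C1-C9 at 2.14 Å (bond order 0.03), C5-C1 at 1.76 Å (0.89). Where along this stretch does the top of the path lie? In the calculation the transition state comes at 62% of the stretch of the path in which the bonds change. Regarding its position, the blind forecast that the transition state would be late does not hold: judged by how far the bond changes have come, the transition state is central. The climb to it comes out as a barrier of 83.1 kcal/mol in electronic energy above the minimum at the reactant end of the path at B3LYP-D3(BJ)/def2-SVP in the gas phase. A single-point energy on the same geometries yields a barrier of 84.1 kcal/mol in electronic energy above the minimum at the reactant end of the path at ωB97M-V/def2-TZVP//B3LYP-D3(BJ)/def2-SVP in the gas phase. The blind forecast of 50.0 kcal/mol for the barrier in electronic energy above the minimum at the reactant end of the path at B3LYP-D3(BJ)/def2-SVP in the gas phase lies 33.1 kcal/mol under the calculated value.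

Beyond the top, the same two distances from C1 are again what to watch, now at the product end, where at 97% of the stretch of the path in which the bonds change the electronic energy at B3LYP-D3(BJ)/def2-SVP in the gas phase is 59.3 kcal/mol above the minimum at the reactant end of the path, with C1-C9 at 1.53 Å (bond order 0.92), C5-C1 at 2.42 Å (0.05). As to the profile between these ends, the blind forecast that the path would run in two stages does not hold: the path has a single stage. The sequence of the two bonds remains: C5-C1 is half changed at 53% of the stretch of the path in which the bonds change, and C1-C9 is half changed at 60% of that stretch. The blind forecast that C5-C1 would change before C1-C9 along the path has the numbers leaning in its favour: they put C5-C1 ahead, though not by enough on every measure for a firm call.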